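`Cl[c:4]1o[cH:1][cH:3][cH:5]1.COC(=O)[C:2](Br)=[CH2:6]`

One change between the two reactions: the group on C2 is bromine in `[CH2:6]=[C:2](Br)C(=O)OC` and fluorine in `[CH2:6]=[C:2](F)C(=O)OC`. Everything else stays put: C2 keeps its ester group, C6 is the methylene end of the alkene, and the partner in both reactions is `Clc1ccco1`. Written out for the bromo member, the step is `Cl[c:4]1o[cH:1][cH:3][cH:5]1.COC(=O)[C:2](Br)=[CH2:6]>>COC(=O)[C@:2]1(Br)[C@@:4]2(Cl)O[C@H:1]([CH:3]=[CH:5]2)[CH2:6]1`.

Reading the atoms off that scheme: C4 is the ring carbon carrying chlorine, and C1 is the ring carbon at the other side of the oxygen, carrying hydrogen. Two bonds form, C4-C2 and C1-C6. C5-C3 rises to a double bond, while C4-C5, C3-C1 and C2-C6 each drop to a single bond. In the products the ring oxygen bridges C1 and C4. The halogen therefore sits directly on an atom that gains a bond.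

Open questions for these notes: what does the swap do to the barrier? Does the new bond at C2 respond, does the new bond at C6 respond, and how evenly do the two come along?

For the energies, what follows is electronic energy at ωB97M-V/def2-TZVP on geometries from B3LYP-D3(BJ)/def2-SVP in the gas phase wherever nothing else is named, with each barrier counted from the separated molecules. In the calculation, going from the fluoro member to the bromo member lowers the barrier in electronic energy above the separated molecules at ωB97M-V/def2-TZVP//B3LYP-D3(BJ)/def2-SVP in the gas phase by 1.9 kcal/mol, from 19.6 kcal/mol to 17.7 kcal/mol.

Now the two transition states. In each member the reacting atoms form a ring of six atoms, the approach is endo, and the ester carbonyl group is s-cis to the reacting C2-C6 double bond. The halogen is on C2. The bond to look at next is therefore C4-C2, the one that touches the swapped group. C4-C2 at the transition state of the fluoro member, 2.35 Å, is shorter than that bond at the transition state of the bromo member, 2.64 Å. Then the new bond at the opposite end of the alkene, C1-C6. C1-C6 at the transition state of the fluoro member, 1.95 Å, is longer than that bond at the transition state of the bromo member, 1.85 Å.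

Which new bond has come further within each member? A note on the scale: bond orders are Wiberg bond orders in the IAO basis, at B3LYP-D3(BJ)/def2-SVP. At the transition state of the fluoro member, C1-C6 is further along than C4-C2, and at the transition state of the bromo member, C1-C6 is further along than C4-C2.

How much of the bonding change has happened overall? The mean share of their change in bond order that the two forming bonds have made at the transition state of the fluoro member, 43%, and that at the transition state of the bromo member, 41%, are about the same. And how evenly is it shared between the two bonds? The synchronicity at the transition state of the fluoro member, 0.70, is larger than that at the transition state of the bromo member, 0.50. As for the position along the path, the transition state is central in both members.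

Where does the step end? The products are `COC(=O)[C@@]1(Br)C[C@H]2C=C[C@]1(Cl)O2` for the bromo member and `COC(=O)[C@]1(F)C[C@@H]2C=C[C@@]1(Cl)O2` for the fluoro member. As computed, the reaction energy in electronic energy between the separate, relaxed molecules of the two sides at ωB97M-V/def2-TZVP//B3LYP-D3(BJ)/def2-SVP in the gas phase for the fluoro member, -15.5 kcal/mol, and that for the bromo member, -15.9 kcal/mol, are about the same.

One further pair of barriers for these notes: the barrier in electronic energy above the separated molecules at B3LYP-D3(BJ)/def2-SVP in the gas phase for the fluoro member, 15.4 kcal/mol, is higher than that for the bromo member, 11.7 kcal/mol.

In this pair, does the barrier go along with a bond distance at the transition state?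

In this pair the lower barrier in electronic energy above the separated molecules at ωB97M-V/def2-TZVP//B3LYP-D3(BJ)/def2-SVP in the gas phase goes with the shorter C1-C6 distance at the transition state.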